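`CS(=O)(=O)[N:1]=[N+:8]=[N-:9].CO/[CH:4]=[CH:7]/C`

The ring in which the bonds change has five atoms: N1, N8 and N9 of `CS(=O)(=O)[N:1]=[N+:8]=[N-:9]`, and C4 and C7 of `CO/[CH:4]=[CH:7]/C`. N1 carries the methanesulfonyl group, and N9 is the terminal nitrogen of the azide chain. C4 carries the methoxy group, C7 the methyl group. The fork lies in how the two ends of the chain meet the two alkene carbons.

On the methoxy-bearing carbon at substituted nitrogen path, the drawn reaction is `CS(=O)(=O)[N:1]=[N+:8]=[N-:9].CO/[CH:4]=[CH:7]/C>>CO[C@@H:4]1[N:1](S(C)(=O)=O)[N:8]=[N:9][C@H:7]1C`: N1-C4 and N9-C7 form. On the methoxy-bearing carbon at terminal nitrogen path, it is `CS(=O)(=O)[N:1]=[N+:8]=[N-:9].CO/[CH:4]=[CH:7]/C>>CO[C@H:4]1[N:9]=[N:8][N:1](S(C)(=O)=O)[C@@H:7]1C`: N1-C7 and N9-C4 form. Two bonds form on each path. On both, N1-N8 drops to a single bond and C4-C7 drops to a single bond. Each product is a five-membered ring of three nitrogens and two carbons. In one product the ring carbon with the methoxy group is bonded to N1, in the other to N9.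

Questions to keep open for later: what do the two forming bonds look like at each transition state? How high is the barrier on each path? What separates the two transition states?

Take the substituted-nitrogen orientation. Its saddle point shows 2.41 Å for N1-C4 and 2.05 Å for N9-C7 at the transition state of the methoxy-bearing carbon at substituted nitrogen path. To read the bonds by their electrons as well, note that bond orders are Wiberg bond orders in the IAO basis, at B3LYP-D3(BJ)/def2-SVP. On that scale, N1-C4 stands at 18% of its change in bond order at the transition state of the methoxy-bearing carbon at substituted nitrogen path, and N9-C7 stands at 41% of its change in bond order.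

Now the other orientation. The optimised structure has 2.15 Å for N1-C7 and 2.17 Å for N9-C4 at the transition state of the methoxy-bearing carbon at terminal nitrogen path. N1-C7 stands at 34% of its change in bond order, and N9-C4 stands at 36% of its change in bond order.

With both saddle points described, energies come next. For these notes, unless something else is named, barriers are counted from the separated molecules and given in electronic energy, in the gas phase, at ωB97M-V/def2-TZVP//B3LYP-D3(BJ)/def2-SVP. In the calculation, from the methoxy-bearing carbon at terminal nitrogen path to the methoxy-bearing carbon at substituted nitrogen path the barrier in electronic energy above the separated molecules at ωB97M-V/def2-TZVP//B3LYP-D3(BJ)/def2-SVP in the gas phase goes down by 6.7 kcal/mol, from 21.4 kcal/mol to 14.7 kcal/mol. The methoxy-bearing carbon at substituted nitrogen path is favoured over the methoxy-bearing carbon at terminal nitrogen path, of the paths computed.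

Where do the two transition states differ? Start with the distances on each path. N1-C4 at the transition state of the methoxy-bearing carbon at substituted nitrogen path, 2.41 Å, is longer than N9-C7, 2.05 Å. On the other path, N1-C7 at the transition state of the methoxy-bearing carbon at terminal nitrogen path, 2.15 Å, and N9-C4, 2.17 Å, are about the same.

Which new bond has come further on each path? At the transition state of the methoxy-bearing carbon at substituted nitrogen path, N9-C7 is further along than N1-C4. At the transition state of the methoxy-bearing carbon at terminal nitrogen path, N9-C4 and N1-C7 are about equally far along.

And where on the way from the separated molecules to the ring do the saddle points stand? Computed, the transition state is early in both paths.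

What about the two products? Here the reaction energy in electronic energy between the separate, relaxed molecules of the two sides at ωB97M-V/def2-TZVP//B3LYP-D3(BJ)/def2-SVP in the gas phase on the methoxy-bearing carbon at terminal nitrogen path, -29.9 kcal/mol, is higher than that on the methoxy-bearing carbon at substituted nitrogen path, -33.2 kcal/mol.

A second pair of barriers goes in these notes as well: the barrier in electronic energy above the separated molecules at B3LYP-D3(BJ)/def2-SVP in the gas phase on the methoxy-bearing carbon at terminal nitrogen path, 13.0 kcal/mol, is higher than that on the methoxy-bearing carbon at substituted nitrogen path, 7.4 kcal/mol.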